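`O=[C:8]=[CH:9]Cl.FC(F)C[CH:5]=[O:1]>>O=[C:8]1[C@@H:9](Cl)[C@H:5](CC(F)F)[O:1]1`

`O=[C:8]=[CH:9]Br.FC(F)C[CH:5]=[O:1]>>O=[C:8]1[C@@H:9](Br)[C@H:5](CC(F)F)[O:1]1`

Read from left to right, both reactions drawn here are of one class: each is a [2+2] cycloaddition of a ketene with a carbonyl compound to a beta-lactone.

Both reactions start from the same aldehyde, with C5 as its carbonyl carbon and O1 as its carbonyl oxygen; C5 also bears a methylene group that ends in a difluoromethyl group. The other molecule is in each case a halogen-bearing ketene. Its central carbon C8 has one double bond to an unlabelled oxygen and another to C9, and C9 carries one hydrogen and the halogen. In both reactions, C9-C5 forms between the ketene end and the aldehyde carbon, and C8-O1 forms between the central ketene carbon and the aldehyde oxygen. No bond breaks as drawn; C9-C8 drops to a single bond, and so does C5-O1. The one group that is changed is the halogen on C9: chlorine in the chloro member, bromine in the bromo member. It sits directly on C9, an atom that gains a bond. Each product is a four-membered lactone ring of one oxygen and three carbons. In this ring, C8 keeps its unlabelled carbonyl oxygen, C9 carries the halogen and C5 carries the difluoroethyl chain.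

The numbers compared are barriers at B3LYP-D3(BJ)/def2-SVP in the gas phase; a gap is called only where it is larger than 1.0 kcal/mol; both members' barriers are counted from the separated molecules; no structure is optimised anew for the other kind of energy: geometries and harmonic frequencies are those of B3LYP-D3(BJ)/def2-SVP; to get the zero-point-corrected energy, the harmonic vibrations' zero-point energy is added to the electronic energy. In electronic energy the barrier is 11.3 kcal/mol for the chloro member and 14.7 kcal/mol for the bromo member; between the two lies a gap of 3.4 kcal/mol, the chloro member being the lower. In the zero-point-corrected energy, the chloro member has a barrier of 13.0 kcal/mol and the bromo member one of 16.4 kcal/mol; between the two lies a gap of 3.4 kcal/mol, the chloro member being the lower. From electronic energy to the zero-point-corrected energy the chloro member's barrier moves by +1.7 kcal/mol and the bromo member's by +1.7 kcal/mol: taken as the bromo member's barrier less the chloro member's, the gap is +3.4 kcal/mol before the change and after, no move to the tenth. Across 461 counted pairs of 357 reactions in this class, the same change of the kind of energy moves a barrier by 1.6 kcal/mol in the median and a pair's gap by 0.1 kcal/mol, sizes without sign; eight of ten gaps move by 0.3 kcal/mol or less; among the 338 pairs with a called gap in electronic energy the order is the same in the zero-point-corrected energy for 333, the other way round for none and too close to call for 5; this pair is one of those counted. When a further pair of the class is taken up, take the gap in electronic energy as the estimate of the gap in the zero-point-corrected energy, usually to within 0.3 kcal/mol; a barrier by itself moves by 1.6 kcal/mol in the median, at least twice as far as a gap (0.1 kcal/mol); these numbers are on the change of the kind of energy alone, not on how true the harmonic treatment is. Worked on this pair: a move of 0.0 kcal/mol, within the 0.3 kcal/mol that eight of ten keep; the order of the two holds, with the chloro member the lower in electronic energy as in the zero-point-corrected energy.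

How often such an estimate holds was counted on some computed cases of the class; for further cases it may hold less often.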